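`C[C:2]1(C)[O:3][CH:6]=[C:8]1C(=O)C(F)(F)F`

What does exchanging the trifluoroacetyl group on C8 in `C[C:2]1(C)[O:3][CH:6]=[C:8]1C(=O)C(F)(F)F>>C[C:2](C)=[C:8](C(=O)C(F)(F)F)[CH:6]=[O:3]` for the phenoxy group on C8 in `C[C:2]1(C)[O:3][CH:6]=[C:8]1Oc1ccccc1>>C[C:2](C)=[C:8](Oc1ccccc1)[CH:6]=[O:3]` do to the ring opening?

Both reactions keep the same frame: a four-membered ring of C2, O3, C6 and C8, with two methyl groups on C2 and a hydrogen on C6. In both, O3-C2 breaks and the ring opens to a chain. In the same step O3-C6 rises to a double bond, C8-C2 rises to a double bond and C6-C8 drops to a single bond.

The two reactions differ at C8 alone. In the trifluoroacetyl member a carbonyl carbon is attached to C8; in the phenoxy member an oxygen is. C8 keeps its three neighbours throughout and is joined directly to C2, one end of the breaking bond. Three questions are open. How high is each barrier? What does each transition state look like? Where does each step end?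

The setting, unless another is named: electronic energy, ωB97M-V/def2-TZVP//B3LYP-D3(BJ)/def2-SVP, the gas phase; a barrier is measured from the reactant at its lowest located minimum. From the trifluoroacetyl member to the phenoxy member the barrier in electronic energy above the reactant at its lowest located minimum at ωB97M-V/def2-TZVP//B3LYP-D3(BJ)/def2-SVP in the gas phase goes up by 6.1 kcal/mol, from 22.4 kcal/mol to 28.5 kcal/mol. For a second look at the pair, the barrier in electronic energy above the reactant at its lowest located minimum at B3LYP-D3(BJ)/def2-SVP in the gas phase for the phenoxy member, 24.8 kcal/mol, is higher than that for the trifluoroacetyl member, 18.9 kcal/mol.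

Now the transition states, each in turn. The charges are IAO charges and the bond orders are of Wiberg's kind, in the IAO basis, at B3LYP-D3(BJ)/def2-SVP. The transition state of the trifluoroacetyl member is late, and the transition state of the phenoxy member is central.

The varied group stands beside C2, the carbon end of O3-C2. What charge does C2 carry at the transition state? The charge on C2 at the transition state of the phenoxy member, 0.24 e, is more negative than that at the transition state of the trifluoroacetyl member, 0.32 e. Then, at O3, the oxygen end of the same bond, the charge on O3 at the transition state of the trifluoroacetyl member, -0.43 e, is more positive than that at the transition state of the phenoxy member, -0.46 e.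

Both reactions finish at an open chain, with a carbon-oxygen double bond at C6 and a carbon-carbon double bond between C8 and C2. As for where each step ends, the reaction energy in electronic energy between the reactant and the product, each at its lowest located minimum at ωB97M-V/def2-TZVP//B3LYP-D3(BJ)/def2-SVP in the gas phase for the trifluoroacetyl member, -10.4 kcal/mol, is higher than that for the phenoxy member, -25.2 kcal/mol.

Does the charge on C2 go along with the barrier in this pair?

In this pair the lower barrier in electronic energy above the reactant at its lowest located minimum at ωB97M-V/def2-TZVP//B3LYP-D3(BJ)/def2-SVP in the gas phase goes with the more positive charge on C2 at the transition state.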